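In the reaction as drawn, `COC(=O)[N-:7]/[N+:2](C)=[N:5]/C.FC(F)(F)[C:8]#[CH:4]>>COC(=O)[N:7]1[N:2](C)[N:5](C)[C:8](C(F)(F)F)=[CH:4]1`, a methoxycarbonyl group sits on N7, a methyl group on N2, a second methyl group on N5, a trifluoromethyl group on C8 and a hydrogen on C4. The step drawn here, read from left to right, is a 1,3-dipolar cycloaddition of an azimine to an alkyne. The azimine `C/[N:5]=[N+:2](\C)[N-:7]C(=O)OC` is an open chain of three nitrogens, with N2 in the middle and N7 and N5 at the ends. N7 carries a formal negative charge and N2 a formal positive charge, while N5 carries none. N2 is joined to N7 by a single bond and to N5 by a double bond. On N7 the attachment is through the carbonyl carbon, and the second oxygen of that group holds its methyl. The alkyne `[CH:4]#[C:8]C(F)(F)F` is terminal, with a triple bond between C8 and C4, and the three fluorines all stand on the one carbon attached to C8. Two bonds form, N5-C8 and N7-C4, each tying an end nitrogen of the chain to one alkyne carbon. N5-N2 drops to a single bond. C8-C4 drops to a double bond. The product `COC(=O)[N:7]1[CH:4]=[C:8](C(F)(F)F)[N:5](C)[N:2]1C` is a five-membered ring of N7, N2, N5, C8 and C4, and it carries no formal charges.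

Every structure stays as optimised in the gas phase; a solvent model changes the energy alone; the barriers told here are electronic energies, all at B3LYP-D3(BJ)/def2-SVP; barriers are heights above the separated molecules. This step has a barrier of 6.0 kcal/mol in a conductor-like polarizable continuum model of acetonitrile and one of 4.3 kcal/mol in the SMD (solvation model based on density) continuum model of acetonitrile, a shift of -1.7 kcal/mol with the change of model. Across the 418 steps counted in this class, the barrier shifts by a median of -1.0 kcal/mol, in eight of ten steps by -1.5 kcal/mol to -0.5 kcal/mol; this step is one of the counted; it lies below that span. With a further step of the class in view, take 1.0 kcal/mol off the value in the conductor-like model of acetonitrile, and the result estimates that step's barrier in the SMD model of acetonitrile; that estimate has a margin of 0.5 kcal/mol, the farthest that the span runs from its median; the margin is on the shift alone, not on how true either model is. Carried out on this step, the rule gives 6.0 kcal/mol less 1.0 kcal/mol, that is 5.0 kcal/mol; computed in the SMD model of acetonitrile, the barrier is 4.3 kcal/mol, so that 0.7 kcal/mol lies between the two, outside the margin; the barrier in the conductor-like model of acetonitrile, left as it is, lies 1.7 kcal/mol from the value computed in the SMD model of acetonitrile.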